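Student: For `O/[N:2]=[CH:5]\[CH2:6][CH2:3][CH3:7]>>O[NH:2][CH:5]=[CH2:6].[CH2:7]=[CH2:3]`, how far apart do two kinds of calculation put the barrier, and what do I allow for on a next step of this sort?

Tutor: Start with the bonds that have to be made and broken: N2-H7 has to form, while C7-H7 and C6-C3 have to break. The steps of its class are taken from two public data sets and computed anew: those in which the same pattern of bonds between the same elements forms, breaks and changes in order. Now look at the molecule on the left, butanal oxime, `[CH3:7][CH2:3][CH2:6]/[CH:5]=[N:2]\O`. Its chain of four carbons runs C5, C6, C3, C7. C5 is the carbon of the carbon-nitrogen double bond and bears one hydrogen. N2 stands at the other end of that double bond and bears a hydroxyl group. C6 and C3 are methylene carbons, each with two hydrogens, and C7 is the methyl carbon at the end of the chain, with H7 as one of its three hydrogens. The drawing shows no formal charge on any atom and no ring in the reactant. The nitrogen-oxygen bond stands unchanged on both sides of the arrow. H7 leaves C7 and arrives at N2, and the chain is cut at C6-C3. Three further bonds change their order: C3-C7 rises to a double bond, C6-C5 rises to a double bond, and C5-N2 drops to a single bond. At the saddle point the reacting atoms form a ring of six atoms: H7, N2, C5, C6, C3 and C7. Two molecules come out of this step: `[CH2:6]=[CH:5][NH:2]O`, whose N2 now bears the former H7 beside its hydroxyl group and a vinyl group, and ethene, `C=C`.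

Both barriers are electronic energies in the gas phase, counted from the minimum at the reactant end of the path, on geometries from B3LYP-D3(BJ)/def2-SVP. Between M06-2X/def2-TZVP and ωB97M-V/def2-TZVP this step's barrier moves by +1.8 kcal/mol: from 68.1 kcal/mol to 69.9 kcal/mol. Its class, 41 steps computed alike, has a median of +1.7 kcal/mol for that change, with eight of ten from +0.6 kcal/mol to +2.3 kcal/mol: this step lies inside that span. A next step of this class computed alike: its barrier at M06-2X/def2-TZVP plus the class's median, give or take 1.1 kcal/mol, is what to expect at ωB97M-V/def2-TZVP: it held in eight of ten or more of these steps. For this step too the sum came within the allowance: 69.8 kcal/mol, 0.1 kcal/mol from its barrier at ωB97M-V/def2-TZVP; taken as it is, the barrier at M06-2X/def2-TZVP misses that at ωB97M-V/def2-TZVP by 1.8 kcal/mol; this step is one of the 41 steps counted.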